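How high is the barrier for `CCC/[C:2](C)=[S+:3]/[O-:8].C[C:9]#[C:1]C(F)(F)F>>CCC[C@:2]1(C)[S:3][O:8][C:9](C)=[C:1]1C(F)(F)F`, and how far have the new bonds come at its transition state?

On seeing the two structures the forecaster pictured a three-atom dipole across C2, S3 and O8 closing onto the two-atom unit C1 and C9. The step drawn here, read from left to right, is a 1,3-dipolar cycloaddition of a sulfine (a thiocarbonyl oxide) to an alkyne. Partner A is `CCC/[C:2](C)=[S+:3]/[O-:8]`, which bears C2, S3 and O8, and partner B is `C[C:9]#[C:1]C(F)(F)F`, which bears C1 and C9.

Let us read the drawing slowly. C2 carries a methyl group and a propyl group and is doubly bonded to S3, which carries O8. C1 bears the trifluoromethyl group and C9 bears a methyl group, and a triple bond joins them. Two bonds form: C2-C1 and O8-C9. C2-S3 drops to a single bond, and C1-C9 becomes the double bond of the product. The product ring holds five atoms, in the sequence C2, S3, O8, C9, C1.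

Now follow the forecaster's reasoning from there. The forecaster reasoned, probably mistakenly, that the two alkyl groups made C2 the nucleophilic end of the dipole; in a sulfine that end is usually the oxygen. The forecaster thought that the trifluoromethyl group pulled electron density away from C1 and made that carbon the electrophilic site, which was probably a mistake, as this group usually makes the far carbon, C9, the electrophilic one. On those premises, O8 was thought to be the poorer nucleophile, and C9 with its methyl group was thought to be the less electrophilic alkyne end. The forecaster expected C2-C1 to be noticeably shorter than O8-C9 at the transition state.

For the barrier the forecaster judged that sulfines were fairly reactive dipoles. The alkyne should cost more distortion than an alkene would. The new quaternary centre at C2 should add a further cost as the two fragments approach. The trifluoromethyl group should help to compensate by lowering the acceptor orbital of the alkyne. The forecaster judged the balance of these effects and named a figure for the barrier. The forecaster expected a clearly exothermic ring closure with bonds still stretched at the saddle point, and it concluded that the transition state would be central.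

Now to the calculation, one question at a time. Take the carbon-carbon bond: the calculation shows C2-C1 measuring 2.32 Å at the transition state, set beside C2-C1 measuring 1.53 Å at the product end of the path. The blind forecast of 2.20 Å for C2-C1 at the transition state was 0.12 Å too short, which counts as a hit. Now the carbon-oxygen bond: here the path has O8-C9 measuring 2.09 Å, set beside O8-C9 measuring 1.35 Å at the product end of the path. The blind forecast of 2.50 Å for O8-C9 at the transition state was 0.41 Å too long. The guess that C2-C1 would be shorter than O8-C9 at the transition state does not hold.

By bond order is meant the Wiberg bond order in the IAO basis, by charge the IAO charge, at B3LYP-D3(BJ)/def2-SVP. With those terms fixed, how far have the two new bonds come? The bond order of C2-C1 at the transition state, 0.29, and that of O8-C9, 0.32, are about the same. C2-C1 has made 30% of its change in bond order at the transition state, and O8-C9 has made 29% of its change in bond order. The bonds already present in the partners carry a bond order of 1.33 for C2-S3, a bond order of 2.37 for C1-C9 and a bond order of 1.13 for S3-O8. On average the two forming bonds stand at 29% of their change in bond order, and the calculation reports a synchronicity of 0.98 at the transition state. The path runs in one stage. The blind forecast that the transition state would be central does not hold: the saddle point is early.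

What about the frontier orbitals of the two partners? Partner A has the HOMO of partner A at -6.3 eV at B3LYP-D3(BJ)/def2-SVP and the LUMO of partner A at -1.7 eV at B3LYP-D3(BJ)/def2-SVP. Partner B has the HOMO of partner B at -8.2 eV at B3LYP-D3(BJ)/def2-SVP and the LUMO of partner B at 0.1 eV at B3LYP-D3(BJ)/def2-SVP. The gap from the HOMO of partner A to the LUMO of partner B at B3LYP-D3(BJ)/def2-SVP, 6.4 eV, and the gap from the HOMO of partner B to the LUMO of partner A at B3LYP-D3(BJ)/def2-SVP, 6.5 eV, are about the same.

Now for the energies, and first the convention behind them. Barriers are counted from the separated molecules; unless something else is named they are given in electronic energy, in the gas phase, at ωB97M-V/def2-TZVP//B3LYP-D3(BJ)/def2-SVP. The next question is what the partners pay to reach their saddle-point shapes, and what they get back from each other. The 15.0 kcal/mol of electronic energy to distort partner A, the 13.6 kcal/mol of electronic energy to distort partner B and the electronic interaction energy of -19.0 kcal/mol between them add up to the barrier of 9.6 kcal/mol in electronic energy above the separated molecules at B3LYP-D3(BJ)/def2-SVP in the gas phase. Across the whole step the calculation arrives at a reaction energy in electronic energy between the separate, relaxed molecules of the two sides at ωB97M-V/def2-TZVP//B3LYP-D3(BJ)/def2-SVP in the gas phase that comes to -53.3 kcal/mol.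

That leaves the height you asked about. Keeping the structures of the saddle point and of the minima on both sides as B3LYP-D3(BJ)/def2-SVP gave them, the barrier in electronic energy above the separated molecules in the gas phase is 9.6 kcal/mol at B3LYP-D3(BJ)/def2-SVP, 9.1 kcal/mol at B3LYP-D3(BJ)/6-31G(d), 18.3 kcal/mol at PBE0-D3(BJ)/def2-TZVP, 17.3 kcal/mol at ωB97X-D/6-311+G(d,p) and 19.7 kcal/mol at ωB97M-V/def2-TZVP. The blind forecast of 22.0 kcal/mol for the barrier in electronic energy above the separated molecules at ωB97M-V/def2-TZVP//B3LYP-D3(BJ)/def2-SVP in the gas phase was 2.3 kcal/mol too high.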